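A: Start with the groups as drawn: `CO[C:9]1=[N:2][C@H:6](c2cccc([N+](=O)[O-])c2)[CH2:7]1>>CO[C:9](/[N:2]=[CH:6]\c1cccc([N+](=O)[O-])c1)=[CH2:7]`. C9 carries a methoxy group and stands in a double bond to N2. C6 carries one hydrogen and a phenyl ring with a nitro group in the meta position. C7 is a methylene group bonded to both C6 and C9. The ring on the left has four members.

B: And on the right?

A: That ring is gone. C7-C6 breaks, C7-C9 rises to a double bond, N2-C6 rises to a double bond, and C9-N2 drops to a single bond. The methoxy group remains on C9 and the aryl ring remains on C6.

A: As drawn, from left to right, this step is a four-electron ring opening of a 1-azetine.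

B: How high is the saddle point between those two structures, and does one number answer that? What changes when vibrations enter, and what changes with the method?

A: We need a convention first: barriers are counted from the reactant at its lowest located minimum; unless something else is named they are given in electronic energy, in the gas phase, at ωB97M-V/def2-TZVP//B3LYP-D3(BJ)/def2-SVP. The calculation finds a barrier in electronic energy above the reactant at its lowest located minimum at ωB97M-V/def2-TZVP//B3LYP-D3(BJ)/def2-SVP in the gas phase that comes to 42.6 kcal/mol.

B: Now one term at a time. Zero-point energy?

A: Including it leaves a barrier in electronic energy with zero-point energy above the reactant at its lowest located minimum at ωB97M-V/def2-TZVP//B3LYP-D3(BJ)/def2-SVP in the gas phase that comes to 40.5 kcal/mol.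

B: Enthalpy?

A: Here the step has a barrier in enthalpy above the reactant at its lowest located minimum at ωB97M-V/def2-TZVP//B3LYP-D3(BJ)/def2-SVP in the gas phase that comes to 40.5 kcal/mol.

B: And the free energy?

A: The free energy of activation is the difference in Gibbs free energy between the transition state and the reactant, the quantity that enters the rate constant in transition state theory. The harmonic treatment gives a barrier in free energy (harmonic, 1 atm) above the reactant at its lowest located minimum at ωB97M-V/def2-TZVP//B3LYP-D3(BJ)/def2-SVP in the gas phase that comes to 41.0 kcal/mol.

B: What about the low modes?

A: Their treatment brings a barrier in free energy (low modes after Grimme, 1 atm) above the reactant at its lowest located minimum at ωB97M-V/def2-TZVP//B3LYP-D3(BJ)/def2-SVP in the gas phase that comes to 40.8 kcal/mol.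

B: And the standard state?

A: On the other standard state, the harmonic treatment yields a barrier in free energy (harmonic, 1 M) above the reactant at its lowest located minimum at ωB97M-V/def2-TZVP//B3LYP-D3(BJ)/def2-SVP in the gas phase that comes to 41.0 kcal/mol. The low-mode treatment there yields a barrier in free energy (low modes after Grimme, 1 M) above the reactant at its lowest located minimum at ωB97M-V/def2-TZVP//B3LYP-D3(BJ)/def2-SVP in the gas phase that comes to 40.8 kcal/mol.

B: Keep the geometries and swap the method. What comes out?

A: The barrier in electronic energy above the reactant at its lowest located minimum in the gas phase, always with the saddle point and the minima on both sides as optimised at B3LYP-D3(BJ)/def2-SVP, comes to 36.8 kcal/mol at B3LYP-D3(BJ)/def2-SVP, 42.2 kcal/mol at M06-2X/def2-TZVP, 40.4 kcal/mol at PBE0-D3(BJ)/def2-TZVP and 42.6 kcal/mol at ωB97M-V/def2-TZVP.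

B: And against the geometry's own level?

A: Going from B3LYP-D3(BJ)/def2-SVP to M06-2X/def2-TZVP//B3LYP-D3(BJ)/def2-SVP, in electronic energy in the gas phase, raises the barrier, counted from the reactant at its lowest located minimum, by 5.4 kcal/mol. Going from B3LYP-D3(BJ)/def2-SVP to PBE0-D3(BJ)/def2-TZVP//B3LYP-D3(BJ)/def2-SVP, in electronic energy in the gas phase, raises the barrier, counted from the reactant at its lowest located minimum, by 3.6 kcal/mol.

B: Where does the step lead?

A: The step has an 11.7 kcal/mol reaction energy in electronic energy between the minima at the two ends of the path at ωB97M-V/def2-TZVP//B3LYP-D3(BJ)/def2-SVP in the gas phase. The path shows a 6.1 kcal/mol reaction energy in electronic energy between the minima at the two ends of the path at B3LYP-D3(BJ)/def2-SVP in the gas phase.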